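Two molecules share one skeleton here. In `C[S@@:3]([CH2:9][C:5](c1ccccc1Cl)=[CH2:2])=[O:8]` the sulfur S3 bears a methyl group, the oxygen O8 and the methylene carbon C9; C9 is joined to C5, and C5 carries a double bond to the methylene end C2. The partner molecule, `C[S@:3]([CH2:9][C:5](C=O)=[CH2:2])=[O:8]`, is built in the same way. The one change is the group on C5: a 2-chlorophenyl ring in one member, a formyl group in the other. C5 itself forms and breaks no bond; it stands next to C2 and C9, the two carbons that do. The two reactions as drawn are `C[S@@:3]([CH2:9][C:5](c1ccccc1Cl)=[CH2:2])=[O:8]>>C[S:3][O:8][CH2:2][C:5](c1ccccc1Cl)=[CH2:9]` and `C[S@:3]([CH2:9][C:5](C=O)=[CH2:2])=[O:8]>>C[S:3][O:8][CH2:2][C:5](C=O)=[CH2:9]`. In each, C2-O8 forms and C9-S3 breaks, while C5-C9 rises to a double bond, and C2-C5 and S3-O8 each drop to a single bond. At the transition state the reacting atoms S3, O8, C2, C5 and C9 form a ring of five atoms.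

From the structures alone, the forecaster reasoned that the formyl group would pull electron density out of the double bond and leave C2 poor in electrons. The forecaster argued that this should ease the delivery of O8 to C2. It reasoned, mistakenly, that the charge developing on the allyl fragment should spread into the carbonyl; an allyl unit carries its charge on the end carbons, and the formyl group sits on the middle one, C5. The 2-chlorophenyl ring was thought to be a weaker acceptor. The forecaster assumed that the ortho chlorine would twist the ring out of the alkene plane and leave poor communication with C2. The forecaster concluded that the formyl member would have the lower barrier, and it guessed the size of the gap as well.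

Energies are given in electronic energy at ωB97M-V/def2-TZVP//B3LYP-D3(BJ)/def2-SVP in the gas phase, unless something else is named, and a barrier is counted from the reactant at its lowest located minimum. The blind forecast that the formyl member would have the lower barrier holds: the barrier in electronic energy above the reactant at its lowest located minimum at ωB97M-V/def2-TZVP//B3LYP-D3(BJ)/def2-SVP in the gas phase for the formyl member, 24.2 kcal/mol, is lower than that for the 2-chlorophenyl member, 25.8 kcal/mol. On the size of the gap, the blind forecast of 2.0 kcal/mol for the gap by which the formyl member would lie below the other, both barriers taken in electronic energy above the reactant at its lowest located minimum at ωB97M-V/def2-TZVP//B3LYP-D3(BJ)/def2-SVP in the gas phase, came out 0.4 kcal/mol too large, which counts as a hit. From one member to the other, the barrier in electronic energy above the reactant at its lowest located minimum at ωB97M-V/def2-TZVP//B3LYP-D3(BJ)/def2-SVP in the gas phase of the 2-chlorophenyl member lies 1.6 kcal/mol above that of the formyl member.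

Attention now turns to the two transition states, and to C2-O8 and C9-S3, the bonds on either side of the group on C5. By bond order is meant the Wiberg bond order in the IAO basis, by charge the IAO charge, at B3LYP-D3(BJ)/def2-SVP. The transition state is central in both members, and the two members are about the same in the mean share of their change in bond order that the two forming and breaking bonds have made and the charge on C9, all at the transition state. Bond by bond, the formyl member has a plain result: at the transition state of the formyl member, C2-O8 and C9-S3 are about equally far along. The evenness of the bond changes in the two members comes next: the synchronicity at the transition state of the 2-chlorophenyl member, 0.84, is smaller than that at the transition state of the formyl member, 0.97.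

The reacting atoms themselves carry charges that can be set side by side. At the two ends of the new bond, the charge on C2 at the transition state of the 2-chlorophenyl member, -0.16 e, is more negative than that at the transition state of the formyl member, -0.13 e, and the charge on O8 at the transition state of the formyl member, -0.66 e, is more positive than that at the transition state of the 2-chlorophenyl member, -0.69 e. At the sulfur, the charge on S3 at the transition state of the 2-chlorophenyl member, 0.66 e, is more negative than that at the transition state of the formyl member, 0.70 e.

The end of the step remains to be looked at, the open-chain product `C=C(COSC)c1ccccc1Cl` and its formyl counterpart `C=C(C=O)COSC`. For these two, the reaction energy in electronic energy between the separate, relaxed molecules of the two sides at ωB97M-V/def2-TZVP//B3LYP-D3(BJ)/def2-SVP in the gas phase for the 2-chlorophenyl member, 0.9 kcal/mol, is lower than that for the formyl member, 3.5 kcal/mol. In the same calculation, the barrier in electronic energy above the reactant at its lowest located minimum at B3LYP-D3(BJ)/def2-SVP in the gas phase for the formyl member, 13.2 kcal/mol, and that for the 2-chlorophenyl member, 13.1 kcal/mol, are about the same.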